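Take the step as drawn: `Clc1cccc(-c2cc[n:1]cc2)c1.C[C:4](=[O:5])[O:8][OH:3]>>Clc1cccc(-c2cc[n+:1]([O-:3])cc2)c1.C[C:4]([OH:5])=[O:8]`. Start with what you can read off the left-hand side. N1 is the ring nitrogen of a pyridine, neutral and with no hydrogen on it, and the ring carbon opposite N1 carries a phenyl ring with a chlorine at its meta position. The partner is peracetic acid. What sits at its reacting atoms? C4 is the carbonyl carbon, O5 is its carbonyl oxygen, O8 joins C4 to O3, and O3 carries H3.

The step drawn here, read from left to right, is an oxidation of a pyridine at nitrogen to its N-oxide by a peracid.

Now look at the right-hand side. What has become of the pyridine? It is the N-oxide, with O3 bonded to N1 and no hydrogen on O3. N1 carries a positive formal charge and O3 a negative one, on neighbouring atoms, and the molecule as a whole is neutral. What has become of the peracid? It is acetic acid, with the former H3 on O5 as its hydroxyl hydrogen and O8 as its carbonyl oxygen.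

Which bonds are new? N1-O3 forms, and H3-O5 forms. Which are gone? O3-H3 breaks, and O3-O8 breaks. What do you see at C4? C4-O5 drops to a single bond, and O8-C4 rises to a double bond. Which atom has lost both of its drawn bonds? That is O3.

Geometries, harmonic frequencies and energies are all computed at B3LYP-D3(BJ)/def2-SVP in the gas phase; a reaction energy here is the product side's energy less the reactant side's, taken between the separate, relaxed molecules of the two sides; throughout this class two molecules become two others; free energies are for ideal gases at 298.15 K, each species at 1 atm. The electronic reaction energy of this step, -26.2 kcal/mol, becomes -25.2 kcal/mol in free energy: the correction amounts to +1.0 kcal/mol. By itself the entropy term is +0.5 kcal/mol: no molecule is gained or lost, so little free motion is traded for vibration or back; the rest of the correction, +0.5 kcal/mol, is zero-point energy and thermal enthalpy. Leaving the class aside and counting all 2,071 computed steps in which two molecules become two others, none larger than 23 non-hydrogen atoms, the median correction is +1.9 kcal/mol, four in five from +0.1 kcal/mol to +3.7 kcal/mol; so a step of no known class is estimated by its electronic reaction energy plus 1.9 kcal/mol, with 1.8 kcal/mol as the margin. A step run backwards has the opposite correction, though, so that estimate holds only for steps like those counted. +1.0 kcal/mol is the median correction of 58 counted steps of this one class; four in five of them lie from +0.8 kcal/mol to +1.7 kcal/mol; the step told here stands inside that range. The class's rule gives a further step's reaction energy in free energy as its electronic reaction energy plus 1.0 kcal/mol, give or take 0.7 kcal/mol (how far that range reaches from its median); both margins are on the correction between the two kinds of energy, neither on the level's own error. On this step the coarser rule gives -24.3 kcal/mol against -25.2 kcal/mol computed: 0.9 kcal/mol apart, inside the coarser rule's margin of 1.8 kcal/mol. With the class's median, -26.2 kcal/mol plus 1.0 kcal/mol, the estimate for this step, -25.2 kcal/mol, meets the computed value to the tenth; here the class's rule comes nearer.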